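I read a step like this the way I read any scheme, drawing first. `Fc1cc(F)c[n:9]c1.CC(C)[C:6](=[O:8])[O:1][OH:2]>>Fc1cc(F)c[n+:9]([O-:2])c1.CC(C)[C:6]([OH:8])=[O:1]` The ring on the left has six atoms, one of them nitrogen, and it carries two fluorines. That nitrogen is N9. Both carbons joined to N9 carry a hydrogen, and the next carbon along on each side carries a fluorine. The other molecule has an isopropyl group on C6. C6 holds O8 by a double bond and O1 by a single bond, O1 is joined to O2, and O2 carries H2. As drawn, from left to right, this step is an oxidation of a pyridine at nitrogen to its N-oxide by a peracid.

Now set the two sides against each other. On the right O2 sits on N9 and the former H2 sits on O8, and the drawing puts a plus charge on N9 and a minus charge on O2. Two bonds form, N9-O2 and H2-O8. Two bonds break, O2-H2 and O2-O1. In the acid on the right, O1-C6 rises to a double bond and C6-O8 drops to a single bond. So one oxygen atom has gone over to the ring, and one hydrogen has moved from one oxygen of the peracid to another.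

Unless something else is named, barriers are counted from the complex of the two partners and given in electronic energy, in the gas phase, at B3LYP-D3(BJ)/def2-SVP. Bond orders are Wiberg bond orders in the IAO basis.

The atoms to watch on the path are N9, O2, H2, O8 and O1. 3% of the way along the stretch of the path in which the bonds change, the electronic energy at B3LYP-D3(BJ)/def2-SVP in the gas phase lies 17.1 kcal/mol above the complex of the two partners; N9-O2 measures 2.16 Å (bond order 0.10), H2-O8 measures 1.73 Å (0.10), O2-H2 measures 0.99 Å (0.74), O2-O1 measures 1.51 Å (0.87).

Do the four bonds change together, or one after the other? Along the path O2-O1 changes before O2-H2, and along the path O2-H2 lags behind N9-O2. At what point of the stretch do the two breaking bonds, O2-O1 and O2-H2, make their change? O2-O1 has made half of its change by 45% of the stretch of the path in which the bonds change, and O2-H2 has made half of its change by 84% of that stretch. The path has a single stage.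

Where does the transition state lie? The transition state is reached at 51% of the stretch of the path in which the bonds change. How far have the four bonds moved by then? At the transition state the four forming and breaking bonds stand, on average, at 33% of their change in bond order; under 40% counts as early and over 60% as late, so it is early; the per cent of the stretch measures something else, the place on the way. Which has come further there, O2-O1 or N9-O2? O2-O1 is further along than N9-O2 at the transition state. And how high is the climb to that point? The climb comes out as a 28.2 kcal/mol barrier at B3LYP-D3(BJ)/def2-SVP in the gas phase, in electronic energy, above the complex of the two partners. Beside it stands a 34.0 kcal/mol barrier at ωB97M-V/def2-TZVP//B3LYP-D3(BJ)/def2-SVP in the gas phase, in electronic energy, above the complex of the two partners.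

Read N9, O2, H2, O8 and O1 once more. 51% of the way along the stretch of the path in which the bonds change, the electronic energy at B3LYP-D3(BJ)/def2-SVP in the gas phase lies 28.2 kcal/mol above the complex of the two partners; N9-O2 measures 1.77 Å (bond order 0.52), H2-O8 measures 1.54 Å (0.20), O2-H2 measures 1.03 Å (0.67), O2-O1 measures 1.92 Å (0.42).

At 51% of that stretch the path is not yet at its end: the energy there lies 54.7 kcal/mol above the minimum at the product end of the path. The calculation gives a -26.5 kcal/mol reaction energy at B3LYP-D3(BJ)/def2-SVP in the gas phase, in electronic energy, between the minima at the two ends of the path.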